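`CC[C:5](C)(C)[C:2](=O)[N:8]=[N+:7]=[N-:1]>>CC[C:5](C)(C)[N:8]=[C:2]=O.[N:7]#[N:1]`

`C[C:5](C)(C(=O)C(F)(F)F)[C:2](=O)[N:8]=[N+:7]=[N-:1]>>C[C:5](C)(C(=O)C(F)(F)F)[N:8]=[C:2]=O.[N:7]#[N:1]`

The pair shown is made of two reactions of a single class: from left to right as drawn, a Curtius rearrangement each time.

One group separates the two structures: on C5, the ethyl member carries an ethyl group where the trifluoroacetyl member carries a trifluoroacetyl group. The left-hand side of each reaction is a single molecule, an acyl azide: C5 bears two methyl groups and the varied group, and is bonded to the carbonyl carbon C2, which carries the azide chain N8, N7, N1. The right-hand side of each reaction is two molecules: an isocyanate, in which C5 is bonded to N8 and N8 to C2, and a molecule of nitrogen made of N7 and N1. The two reactions share the same bond changes. C5-N8 forms. C5-C2 breaks, and N8-N7 breaks. C2-N8, single on the left-hand side, rises to a double bond. N7-N1, double on the left-hand side, rises to a triple bond. The varied group sits on C5 on both sides, an atom whose bonds change. On the left-hand side C5 links it to C2; on the right-hand side C5 links it to N8.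

Neither the kind of energy nor the level changes: each number is an electronic reaction energy at B3LYP-D3(BJ)/def2-SVP; a reaction energy is, for both members, the difference between the separate, relaxed molecules of the two sides, left-hand side subtracted from right-hand side; in the solvent model no structure is relaxed again: reactants and products stand as optimised in the gas phase; lower means more negative or less positive, and a lower member is named only where the two differ by more than 1.0 kcal/mol.

In the gas phase, -45.9 kcal/mol is computed as the reaction energy of the ethyl member, -44.2 kcal/mol as that of the trifluoroacetyl member: the ethyl member is lower in reaction energy by 1.7 kcal/mol.

The reaction energies in a conductor-like polarizable continuum model of toluene are -45.7 kcal/mol (the ethyl member) and -44.2 kcal/mol (the trifluoroacetyl member), so that the ethyl member lies 1.5 kcal/mol lower.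

The difference, the trifluoroacetyl member's reaction energy less the ethyl member's, is what a formal exchange would cost or give: the trifluoroacetyl member's reaction forwards together with the ethyl member's backwards.

The shifts from the gas phase to the conductor-like model of toluene are +0.2 kcal/mol (the ethyl member) and 0.0 kcal/mol (the trifluoroacetyl member); the difference reads +1.7 kcal/mol in the gas phase and +1.5 kcal/mol in the conductor-like model of toluene and so changes by 0.2 kcal/mol.

From 203 reactions of this class 297 pairs were formed and counted: this change of medium shifts a reaction energy by 0.3 kcal/mol and the difference within a pair by 0.2 kcal/mol, median sizes; in eight pairs out of ten the difference changes by at most 0.5 kcal/mol; a lower member can be named in the gas phase in 148 pairs: in the conductor-like model of toluene the same member is lower in 139, the other in none, and the call is too close in 9; this pair is part of that count.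

On a further pair from this class, the difference in the conductor-like model of toluene can be put equal to the one in the gas phase, a rule that is off by 0.5 kcal/mol or less eight times out of ten; the ranking is kept in 139 of 148 ranked pairs; for a single reaction energy the median shift is 0.3 kcal/mol, above the difference's 0.2 kcal/mol yet under two times that; the counts compare one setting with the other and give no verdict on the continuum model.

This pair's own difference changes by 0.2 kcal/mol between the two settings, within the rule's 0.5 kcal/mol; and the ethyl member keeps the lower reaction energy from the gas phase to the conductor-like model of toluene.

How often such an estimate holds was counted on some computed cases of the class; for further cases it may hold less often.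

The gas-phase reaction energies are better taken from ωB97M-V/def2-TZVP, which on the same geometries gives -55.2 kcal/mol for the ethyl member and -53.8 kcal/mol for the trifluoroacetyl member.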